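The reactant `C[c:7]1[n:1][c:3](C)[nH][c:6]1O` is a five-membered ring of three carbons and two nitrogens. C7 and C3 each bear a methyl group, and C6 bears a hydroxyl group. N1 stands between C7 and C3, while the nitrogen that carries a hydrogen stands between C3 and C6. In the product `C[C:7]1=[N:1][C:3]2(C)N[C:6]12O` the same atoms make up two fused rings. C6-C3 forms across the ring. The product has a three-membered ring of C3, C6 and the hydrogen-bearing nitrogen. It shares the new bond with a four-membered ring of C7, N1, C3 and C6. C3 and C6 each end with four single bonds, and the one double bond drawn in the product lies between C7 and N1.

From the structures one would expect a costly step. The forecaster reasoned that the cyclic conjugation of the reactant would be given up and that the two small fused rings would be poor compensation. The forecaster thought that neither the methyl groups nor the hydroxyl group would help the closure. The forecaster argued that the product should lie high above the reactant, so the transition state should look like the product. The forecaster pictured the closure as a single motion that should pass through no intermediate. The barrier was expected to exceed the cost of reaching the product by a small kinetic addition.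

To follow the closure, some conventions are needed: barriers are counted from the minimum at the reactant end of the path; unless something else is named they are given in electronic energy, in the gas phase, at B3LYP-D3(BJ)/def2-SVP. Further, the charges are IAO charges and the bond orders are of Wiberg's kind, in the IAO basis.

The quantity to watch along the path is the distance between the two carbons that close the small ring, with the bond order between them. The calculation places the top of the profile as follows: 21% into the stretch of the path in which the bonds change, the electronic energy at B3LYP-D3(BJ)/def2-SVP in the gas phase stands at 103.8 kcal/mol above the minimum at the reactant end of the path; C6-C3 is 1.97 Å long (bond order 0.34). As the calculation gives it, the climb amounts to a 103.8 kcal/mol barrier in electronic energy above the minimum at the reactant end of the path at B3LYP-D3(BJ)/def2-SVP in the gas phase. A single-point evaluation on the same geometries gives a 99.1 kcal/mol barrier in electronic energy above the minimum at the reactant end of the path at ωB97M-V/def2-TZVP//B3LYP-D3(BJ)/def2-SVP in the gas phase. On the height: the blind forecast of 85.0 kcal/mol for the barrier in electronic energy above the minimum at the reactant end of the path at B3LYP-D3(BJ)/def2-SVP in the gas phase came out 18.8 kcal/mol too low.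

Where does this summit stand in relation to the bond changes? On the position: the blind forecast that the transition state would be late does not hold: judged by how far the bond changes have come, the transition state is early.

Beyond the summit the thing to look at is again the new carbon-carbon contact, now on the product side of the path. According to the calculation, 76% into the stretch of the path in which the bonds change, the electronic energy at B3LYP-D3(BJ)/def2-SVP in the gas phase stands at 89.3 kcal/mol above the minimum at the reactant end of the path; C6-C3 is 1.50 Å long (bond order 0.86).

What remains is the form of the profile between the two ends. On the course of the path: the blind forecast that the path would run in one stage holds: the path runs in one stage.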